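What does this step do to its atoms, and what can I carry from it to a further step of its kind?

Let us start with the groups around the reacting atoms in the drawing: `C[C:5](=O)[O:7]/[CH:1]=[CH:2]\[CH:3]=[N:6]\c1ccoc1>>C[C:5](=O)[N:6](c1ccoc1)/[CH:3]=[CH:2]\[CH:1]=[O:7]`.

As drawn, from left to right, this step is a 1,5-shift of an acyl group from oxygen to nitrogen.

The reactant is an enol acetate that also holds an imine. C5 is the carbonyl carbon of an acetyl group and carries a methyl group, and O7 links it to C1. C1 is doubly bonded to C2, C2 is singly bonded to C3, and C3 is doubly bonded to N6, the imine nitrogen. N6 carries a furan ring, joined through a ring carbon that has no bond to the ring oxygen. C1, C2 and C3 each carry one hydrogen.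

The product is an amide that also holds an aldehyde group. On this side N6-C5 is the new bond, and O7-C5 is gone. N6 is now bonded to three carbons: C5, C3 and the ring carbon. C1 is the aldehyde carbon, with O7 as its oxygen, and C1-O7 rises to a double bond. C3-C2 rises to a double bond. N6-C3 drops to a single bond, and C2-C1 drops to a single bond.

A reaction energy is the difference between the reactant and the product, each at its lowest located minimum; the comparison is of electronic energies in the gas phase; the geometries come from B3LYP-D3(BJ)/def2-SVP and stay the same at both levels. For this step the calculation gives a reaction energy of -5.2 kcal/mol at B3LYP-D3(BJ)/def2-SVP and of -4.1 kcal/mol at B3LYP-D3(BJ)/def2-TZVP: the reaction energy shifts by +1.1 kcal/mol. Among the 156 steps counted for this class, the median shift is +1.5 kcal/mol and eight of ten fall between +0.6 kcal/mol and +2.4 kcal/mol; this step, one of those counted, lies inside that span. With a further step of this class in hand, add 1.5 kcal/mol to its reaction energy at B3LYP-D3(BJ)/def2-SVP to estimate the one at B3LYP-D3(BJ)/def2-TZVP, allowing 0.9 kcal/mol, that span's farthest reach from its median; the margin tells how well the one level can stand in for the other in this class, not how accurate either is. This step by the rule: -5.2 kcal/mol plus 1.5 kcal/mol comes to -3.7 kcal/mol; the value computed at B3LYP-D3(BJ)/def2-TZVP is -4.1 kcal/mol, a gap of 0.4 kcal/mol, inside the margin.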